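Ring first: at the saddle point of `CC(=O)/[CH:5]=[N+:3](/C)[O-:1].c1ccc(C[C:4]#[CH:6])nc1>>CC(=O)[C@H:5]1[N:3](C)[O:1][C:4](Cc2ccccn2)=[CH:6]1`, the reacting atoms form a ring of five atoms, running O1, N3, C5, C6, C4.

The step drawn here, read from left to right, is a 1,3-dipolar cycloaddition of a nitrone to an alkyne.

Reading the drawing: N3 carries the formal plus charge and the methyl group, O1 the formal minus charge, and C5 a hydrogen and the acetyl group. In the other molecule, C6-C4 is the triple bond, with a hydrogen on C6 and, on C4, the methylene that leads to the pyridine ring. C5-C6 forms and O1-C4 forms. C5-N3 drops to a single bond, and C6-C4 is a double bond in the product. At the saddle point, the acetyl carbonyl group is s-trans to the reacting C5-N3 double bond.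

The saddle point and the minima on both sides were optimised at B3LYP-D3(BJ)/def2-SVP; all other levels here are single points on those structures. How high is the barrier, what is the reaction energy, and how far do these numbers differ from level to level?

Unless something else is named, barriers are counted from the separated molecules and given in electronic energy, in the gas phase, at B3LYP-D3(BJ)/def2-SVP. For the geometry's own level, the calculation finds a barrier that comes to 7.0 kcal/mol above the separated molecules, in electronic energy at B3LYP-D3(BJ)/def2-SVP in the gas phase. This level also has a -48.9 kcal/mol reaction energy between the separate, relaxed molecules of the two sides, in electronic energy at B3LYP-D3(BJ)/def2-SVP in the gas phase.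

Now the same functional and basis set with the dispersion term taken away. That single point carries a barrier that comes to 17.0 kcal/mol above the separated molecules, in electronic energy at B3LYP/def2-SVP//B3LYP-D3(BJ)/def2-SVP in the gas phase. It also has a -41.1 kcal/mol reaction energy between the separate, relaxed molecules of the two sides, in electronic energy at B3LYP/def2-SVP//B3LYP-D3(BJ)/def2-SVP in the gas phase. At B3LYP-D3(BJ)/def2-SVP, in electronic energy, the D3(BJ) dispersion term lowers the barrier, counted from the separated molecules, by 10.0 kcal/mol.

Another functional on the same basis set brings a barrier that comes to 6.0 kcal/mol above the separated molecules, in electronic energy at PBE0-D3(BJ)/def2-SVP//B3LYP-D3(BJ)/def2-SVP in the gas phase. Beside it stands a -56.3 kcal/mol reaction energy between the separate, relaxed molecules of the two sides, in electronic energy at PBE0-D3(BJ)/def2-SVP//B3LYP-D3(BJ)/def2-SVP in the gas phase. Going from B3LYP-D3(BJ)/def2-SVP to PBE0-D3(BJ)/def2-SVP//B3LYP-D3(BJ)/def2-SVP, in electronic energy in the gas phase, moves the barrier, counted from the separated molecules, by 1.0 kcal/mol: the two values count as about the same.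

Now the basis set changes, and three levels remain. The geometry's own functional comes with a barrier that comes to 11.7 kcal/mol above the separated molecules, in electronic energy at B3LYP-D3(BJ)/def2-TZVP//B3LYP-D3(BJ)/def2-SVP in the gas phase. Its single point also has a -42.0 kcal/mol reaction energy between the separate, relaxed molecules of the two sides, in electronic energy at B3LYP-D3(BJ)/def2-TZVP//B3LYP-D3(BJ)/def2-SVP in the gas phase. Going from B3LYP-D3(BJ)/def2-SVP to B3LYP-D3(BJ)/def2-TZVP//B3LYP-D3(BJ)/def2-SVP, in electronic energy in the gas phase, raises the barrier, counted from the separated molecules, by 4.7 kcal/mol.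

A different functional on this basis set comes with a barrier that comes to 12.7 kcal/mol above the separated molecules, in electronic energy at M06-2X/def2-TZVP//B3LYP-D3(BJ)/def2-SVP in the gas phase. Next to it goes a -47.9 kcal/mol reaction energy between the separate, relaxed molecules of the two sides, in electronic energy at M06-2X/def2-TZVP//B3LYP-D3(BJ)/def2-SVP in the gas phase. Going from B3LYP-D3(BJ)/def2-SVP to M06-2X/def2-TZVP//B3LYP-D3(BJ)/def2-SVP, in electronic energy in the gas phase, raises the barrier, counted from the separated molecules, by 5.7 kcal/mol.

The remaining level has a barrier that comes to 13.9 kcal/mol above the separated molecules, in electronic energy at ωB97X-D/def2-TZVP//B3LYP-D3(BJ)/def2-SVP in the gas phase. Its single point also holds a -48.6 kcal/mol reaction energy between the separate, relaxed molecules of the two sides, in electronic energy at ωB97X-D/def2-TZVP//B3LYP-D3(BJ)/def2-SVP in the gas phase. Going from B3LYP-D3(BJ)/def2-SVP to ωB97X-D/def2-TZVP//B3LYP-D3(BJ)/def2-SVP, in electronic energy in the gas phase, raises the barrier, counted from the separated molecules, by 6.9 kcal/mol.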